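Look first at what is drawn on your page. In `CC(C)[N:5]=[N+:6]=[N-:2]` the isopropyl group sits on N5, and N2 at the other end of the three-nitrogen chain carries no substituent. In `O=[N+]([O-])[C:4]1=[CH:8]CCC1` the nitro group sits on C4, and its neighbour C8 bears one hydrogen. C4 and C8 share the double bond of a five-membered ring.

What can this pair do? Two bonds form on either path, and the choice lies in which nitrogen end meets which carbon. Here is one way: `CC(C)[N:5]=[N+:6]=[N-:2].O=[N+]([O-])[C:4]1=[CH:8]CCC1>>CC(C)[N:5]1[N:6]=[N:2][C@:4]2([N+](=O)[O-])CCC[C@H:8]12`. N5-C8 forms and N2-C4 forms, and we call this the path with the nitro-bearing carbon at terminal nitrogen. Here is the other way: `CC(C)[N:5]=[N+:6]=[N-:2].O=[N+]([O-])[C:4]1=[CH:8]CCC1>>CC(C)[N:5]1[N:6]=[N:2][C@H:8]2CCC[C@@:4]12[N+](=O)[O-]`. N5-C4 forms and N2-C8 forms, and this is the path with the nitro-bearing carbon at substituted nitrogen. Either way a new five-membered ring closes, built from three nitrogens and two carbons, and C4-C8 and N5-N6 each drop to a single bond.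

What should you expect from the drawing alone? The forecaster reasoned that the nitro group would make the alkene electron-poor. The forecaster reasoned that N5 would be the nucleophilic end of the azide and that N2 would be the electrophilic end. It reasoned that a nucleophile would attack C8. The forecaster reasoned that the matched pairing would be N5 with C8 and N2 with C4. The other path would bring the branched isopropyl group up to C4, and the forecaster thought that this approach to a future quaternary centre would raise that transition state. The forecaster expected that the path with the nitro-bearing carbon at terminal nitrogen would have the clearly lower barrier, and it guessed a definite figure for the gap.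

Energies are given in electronic energy at ωB97M-V/def2-TZVP//B3LYP-D3(BJ)/def2-SVP in the gas phase and a barrier is counted from the separated molecules, unless something else is named. The blind forecast that the nitro-bearing carbon at terminal nitrogen path would have the lower barrier holds: the barrier in electronic energy above the separated molecules at ωB97M-V/def2-TZVP//B3LYP-D3(BJ)/def2-SVP in the gas phase on the nitro-bearing carbon at terminal nitrogen path, 12.8 kcal/mol, is lower than that on the nitro-bearing carbon at substituted nitrogen path, 14.9 kcal/mol. On the size of the gap, the blind forecast of 4.0 kcal/mol for the gap by which the nitro-bearing carbon at terminal nitrogen path would lie below the other, both barriers taken in electronic energy above the separated molecules at ωB97M-V/def2-TZVP//B3LYP-D3(BJ)/def2-SVP in the gas phase, came out 1.9 kcal/mol too large, which counts as a hit.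

Now follow each path to its saddle point. In both, the reacting atoms form a ring of five atoms. Which distances do you read there? N2-C4 at the transition state of the nitro-bearing carbon at terminal nitrogen path, 2.26 Å, is longer than N5-C8, 2.05 Å. Turning to the other path, N5-C4 at the transition state of the nitro-bearing carbon at substituted nitrogen path, 2.15 Å, is longer than N2-C8, 2.04 Å. One convention for what comes next: bond orders are Wiberg bond orders in the IAO basis and charges are IAO charges, at B3LYP-D3(BJ)/def2-SVP. How far along do these saddle points stand? The transition state is early in both paths.

Which path comes out ahead, then? Setting the two saddle points side by side, the nitro-bearing carbon at terminal nitrogen path is favoured over the nitro-bearing carbon at substituted nitrogen path, of the paths computed. In numbers, the barrier in electronic energy above the separated molecules at ωB97M-V/def2-TZVP//B3LYP-D3(BJ)/def2-SVP in the gas phase of the nitro-bearing carbon at substituted nitrogen path lies 2.1 kcal/mol above that of the nitro-bearing carbon at terminal nitrogen path.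

What do the charges show at the two saddle points? Begin with N5, the nitrogen that carries the isopropyl group. The charge on N5 at the transition state of the nitro-bearing carbon at terminal nitrogen path, -0.19 e, and that at the transition state of the nitro-bearing carbon at substituted nitrogen path, -0.19 e, are about the same. Now the terminal nitrogen: the calculation has N2 with a charge of -0.15 e at the transition state of the nitro-bearing carbon at terminal nitrogen path, and beside it N2 with a charge of -0.17 e at the transition state of the nitro-bearing carbon at substituted nitrogen path. Next come the two carbons of the old double bond. The terminal-nitrogen path has C4 with a charge of 0.01 e at the transition state of the nitro-bearing carbon at terminal nitrogen path and C8 with a charge of -0.08 e. Its rival has C4 with a charge of 0.06 e at the transition state of the nitro-bearing carbon at substituted nitrogen path and C8 with a charge of -0.11 e.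

What of the products at the end of each path? The reaction energy in electronic energy between the separate, relaxed molecules of the two sides at ωB97M-V/def2-TZVP//B3LYP-D3(BJ)/def2-SVP in the gas phase on the nitro-bearing carbon at terminal nitrogen path, -33.8 kcal/mol, and that on the nitro-bearing carbon at substituted nitrogen path, -34.4 kcal/mol, are about the same.

And the barriers at the level used for the geometries? The barrier in electronic energy above the separated molecules at B3LYP-D3(BJ)/def2-SVP in the gas phase on the nitro-bearing carbon at terminal nitrogen path, 7.2 kcal/mol, and that on the nitro-bearing carbon at substituted nitrogen path, 7.8 kcal/mol, are about the same.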